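`[Cu:4]<-1(<-[CH:5](=[CH2:1]1)CNCCCCN)(<-[P:3](C)(C(C)(C)C)C(C)(C)C)[B:2]1OCCO1`

Start with the organic partner: an alkene whose end carbon C1 and inner carbon C5 are held side-on by Cu4. From C5 a chain runs through a methylene group, a secondary amine nitrogen and four further methylene groups to a primary amine, and in the drawing neither nitrogen touches the metal.

`[Cu:4]<-1(<-[CH:5](=[CH2:1]1)CNCCCCN)(<-[P:3](C)(C(C)(C)C)C(C)(C)C)[B:2]1OCCO1>>[Cu:4](<-[P:3](C(C)(C)C)(C(C)(C)C)C)[C@@H:5](CNCCCCN)[CH2:1][B:2]1OCCO1`

In the starting complex Cu4 bears di-tert-butylmethylphosphine and a boryl group. The boron B2 sits in a ring with two oxygens and a two-carbon bridge. What changes? By the drawing, C1-B2 forms, and Cu4-B2 and Cu4-C1 break. The step is the shift of a boryl group from copper to the end carbon of a bound alkene. Look at the end of the drawing: Cu4 now holds phosphorus P3 and C5, while C1 links C5 to the boron ring.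

Where do the figures come from? The origin of both energies and geometries is the neural network potential OrbMol v2. What was it taught to copy? OrbMol v2 imitates ωB97M-V/def2-TZVPD, and a small network trained at this level on similar steps corrected energies and geometries alike.

What does the drawing leave open? Could the alkene add the other way round? The direction of addition was set by the drawing and not found by the calculation, and the direction with Cu4 on C1 is not told here. Which spin state applies? All three points were computed with paired spins, as a singlet.

Now follow the shape, and take the copper first. Cu4-B2 goes from 2.05 Å before the step to 2.07 Å in the transition structure. Cu4-C1 is 2.05 Å before the step, 1.99 Å at the transition state and 2.97 Å after the step. Cu4-C5 measures 2.00 Å in the transition structure, against 2.14 Å before the step and 1.96 Å after the step. What happens between the alkene carbons? Before the step C5-C1 is 1.38 Å, at the transition state 1.49 Å, after the step 1.55 Å. And the new link to boron? C1-B2 is 1.56 Å after the step. The saddle-point length of C1-B2 is left out, as the method fixes it less well. And the phosphine? At the transition state Cu4-P3 stands at 2.19 Å; it is 2.28 Å before the step and 2.22 Å after the step.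

Now turn to the energies. The measure is gas-phase electronic energy, from the starting minimum. You pay a climb of 11.3 kcal/mol to the saddle point. A single starting conformer underlies the barrier. How far downhill does the step run? The end lies 24.7 kcal/mol below the start, and the profile gives 36.0 kcal/mol for the reverse step.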